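`[CH:7]#[N+:6][NH-:1].c1coc([C:2]#[N:4])n1`

What does exchanging the group on C2 of a cyano compound do to the barrier, the transition state and the energy of its ring-forming step with `C#[N+][NH-]`?

The oxazol-2-yl member is drawn as `[CH:7]#[N+:6][NH-:1].c1coc([C:2]#[N:4])n1>>c1coc(-[c:2]2[nH:1][n:6][cH:7][n:4]2)n1` and the trifluoromethyl member as `[CH:7]#[N+:6][NH-:1].FC(F)(F)[C:2]#[N:4]>>FC(F)(F)[c:2]1[nH:1][n:6][cH:7][n:4]1`. The partner is the same in both: N1 carries the hydrogen and a formal negative charge, N6 carries a formal positive charge, and C7 is the carbon end. The varied group sits directly on C2, the carbon of the cyano group, and C2 is itself a reacting atom. In one member this group is a five-membered ring with one oxygen and one nitrogen, attached through the ring carbon between them. In the other it is a single carbon bearing three fluorines. Two bonds form, N1-C2 and C7-N4, and the atoms N1, C2, N4, C7 and N6 close a ring. C7-N6 and N4-C2, both triple bonds as drawn, end up as bonds of that ring.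

How high is the barrier for each member? Energies are given in electronic energy at ωB97M-V/def2-TZVP//B3LYP-D3(BJ)/def2-SVP in the gas phase, unless something else is named, and a barrier is counted from the separated molecules. In the calculation, from the trifluoromethyl member to the oxazol-2-yl member the barrier in electronic energy above the separated molecules at ωB97M-V/def2-TZVP//B3LYP-D3(BJ)/def2-SVP in the gas phase goes up by 3.1 kcal/mol, from 3.6 kcal/mol to 6.7 kcal/mol.

Now the two transition states, each with a ring of five reacting atoms. The group stands on C2. The bond to ask about next is N1-C2, which ends on that carbon, and then C7-N4, which ends on its neighbour N4. Progress along these bonds is read from their bond orders, and the bond orders are of Wiberg's kind, in the IAO basis, at B3LYP-D3(BJ)/def2-SVP. Set side by side, the two members are about the same in the mean share of their change in bond order that the two forming bonds have made, the share of its change in bond order that C7-N4 has made, the share of its change in bond order that N1-C2 has made and the synchronicity, all at the transition state.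

Which new bond has come further within the oxazol-2-yl member? N1-C2 and C7-N4 are about equally far along at the transition state of the oxazol-2-yl member. And within the trifluoromethyl member? At the transition state of the trifluoromethyl member, N1-C2 and C7-N4 are about equally far along. Where do the two saddle points lie on the path? In the optimised structures, the transition state is early in both members.

Where does each step end? The products are `c1n[nH]c(-c2ncco2)n1` and `FC(F)(F)c1ncn[nH]1`, each with the new five-membered ring, and the reaction energy in electronic energy between the separate, relaxed molecules of the two sides at ωB97M-V/def2-TZVP//B3LYP-D3(BJ)/def2-SVP in the gas phase for the oxazol-2-yl member, -91.1 kcal/mol, is higher than that for the trifluoromethyl member, -92.4 kcal/mol.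

One further comparison of the two barriers remains. The barrier in electronic energy above the separated molecules at B3LYP-D3(BJ)/def2-SVP in the gas phase for the trifluoromethyl member, 1.0 kcal/mol, is lower than that for the oxazol-2-yl member, 4.2 kcal/mol.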